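What can be read off the structures before any number is asked for? The reactant `C[C@H]1[NH:1][C@H:8]1[C@H]1CO1` is a three-membered ring of nitrogen N1 and two carbons. One ring carbon bears a methyl group. The other, C8, bears the hydrogen H8 and an epoxide ring as its substituent. N1 carries one hydrogen of its own. In the product `C[C@H]1[NH2+:1][C-:8]1[C@H]1CO1` the skeleton is unchanged, but N1 now holds two hydrogens and a positive formal charge, and C8 has a negative one. The labelled reaction is `C[C@H]1[NH:1][C@H:8]1[C@H]1CO1>>C[C@H]1[NH2+:1][C-:8]1[C@H]1CO1`. Two bonds change: C8-H8 breaks and N1-H8 forms. C8 and N1 are ring neighbours, so the reacting atoms make a ring of three atoms at the transition state.

What would one expect from this alone? The forecaster reasoned that H8 must bridge two directly bonded atoms with compressed angles and with no outside acid or base to help. It reasoned that the negative charge on C8 would find only weak support from its neighbours, so the barrier should be a costly one. The forecaster judged that the charge-separated product would lie well above the neutral ring, and that the transition state should therefore be late. It expected C8-H8 to give way before N1-H8 had built up. The forecaster pictured one continuous movement of the hydrogen in a single stage.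

What has to be fixed before the path can be followed? The convention for the energies: what follows is electronic energy at B3LYP-D3(BJ)/def2-SVP in the gas phase wherever nothing else is named, with each barrier counted from the minimum at the reactant end of the path. On the bonding measures, the charges are IAO charges and the bond orders are of Wiberg's kind, in the IAO basis.

Where does H8 stand on the reactant side of the climb, and what has been paid there? The calculation gives a point to look at: 29% into the stretch of the path in which the bonds change, the electronic energy at B3LYP-D3(BJ)/def2-SVP in the gas phase stands at 59.2 kcal/mol above the minimum at the reactant end of the path; N1-H8 is 1.38 Å long (bond order 0.23), C8-H8 is 1.20 Å long (0.67).

The next thing to know is the top. According to the calculation, the transition state lies at 52% of the stretch of the path in which the bonds change. On that position, the blind forecast that the transition state would be late does not hold: judged by how far the bond changes have come, the transition state is central.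

How high is the top? The calculation gives a barrier of 65.3 kcal/mol in electronic energy above the minimum at the reactant end of the path at B3LYP-D3(BJ)/def2-SVP in the gas phase. A second treatment on the same geometry gives a barrier of 64.9 kcal/mol in electronic energy above the minimum at the reactant end of the path at ωB97M-V/def2-TZVP//B3LYP-D3(BJ)/def2-SVP in the gas phase. On the height, the blind forecast of 62.0 kcal/mol for the barrier in electronic energy above the minimum at the reactant end of the path at B3LYP-D3(BJ)/def2-SVP in the gas phase came out 3.3 kcal/mol too low.

Do the two bonds go one after the other? The calculation marks each bond's midpoint: C8-H8 is half changed at 45% of the stretch of the path in which the bonds change, and N1-H8 is half changed at 48% of that stretch. On the sequence, the blind forecast that C8-H8 would change before N1-H8 along the path stays open: the calculation does not settle it.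

What remains to check is the product end, where the question is where H8 has arrived and where the energy stands. There the calculation has this: 96% into the stretch of the path in which the bonds change, the electronic energy at B3LYP-D3(BJ)/def2-SVP in the gas phase stands at 58.6 kcal/mol above the minimum at the reactant end of the path; N1-H8 is 1.02 Å long (bond order 0.83), C8-H8 is 1.83 Å long (0.06).

Is there any pause between the two ends? On the shape of the path, the blind forecast that the path would run in one stage holds: the path has a single stage.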